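`CC(=O)[C:5]#[N+:4][O-:6].C[C:2]1=[CH:9]CCC1=O`

Two bonds have to be made in this step, C5-C2 and O6-C9, and no bond is broken outright. The partners are `CC(=O)[C:5]#[N+:4][O-:6]`, whose atoms C5, N4 and O6 stand in a row, and `C[C:2]1=[CH:9]CCC1=O`, a ring of five carbon atoms that holds the C2-C9 double bond beside its keto group. C2 carries a methyl group and C9 a hydrogen. In the product `CC(=O)[C:5]1=[N:4][O:6][C@@H:9]2CCC(=O)[C@:2]12C` a second five-membered ring has been joined to the carbocycle along C2-C9, which drops to a single bond. The bond C5-N4, drawn triple in the reactant, is drawn double in the product. The acetyl group stays on C5 throughout.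

At the saddle point the reacting atoms C5, N4, O6, C9 and C2 form a ring of five atoms. This saddle point and the minima on both sides of it were optimised at B3LYP-D3(BJ)/def2-SVP; every other level discussed below is a single point on those geometries. The case therefore allows two questions to be put. How high is the barrier at each level? By how much does each of them differ from the geometry's own level?

On the convention, what follows is electronic energy at B3LYP-D3(BJ)/def2-SVP in the gas phase wherever nothing else is named, with each barrier counted from the separated molecules. For the geometry's own level the calculation gives a barrier of 7.7 kcal/mol in electronic energy above the separated molecules at B3LYP-D3(BJ)/def2-SVP in the gas phase. Taking the other levels by name, next comes a barrier of 11.3 kcal/mol in electronic energy above the separated molecules at M06-2X/6-31G(d)//B3LYP-D3(BJ)/def2-SVP in the gas phase. With the other basis set the result is a barrier of 16.5 kcal/mol in electronic energy above the separated molecules at M06-2X/def2-TZVP//B3LYP-D3(BJ)/def2-SVP in the gas phase. The computed value then is a barrier of 13.0 kcal/mol in electronic energy above the separated molecules at ωB97M-V/def2-TZVP//B3LYP-D3(BJ)/def2-SVP in the gas phase. The remaining pair of levels yields a barrier of 12.9 kcal/mol in electronic energy above the separated molecules at ωB97X-D/6-311+G(d,p)//B3LYP-D3(BJ)/def2-SVP in the gas phase and a barrier of 11.4 kcal/mol in electronic energy above the separated molecules at ωB97X-D/def2-SVP//B3LYP-D3(BJ)/def2-SVP in the gas phase.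

The reaction energies are a separate matter. The optimisation level itself has a -40.6 kcal/mol reaction energy in electronic energy between the separate, relaxed molecules of the two sides at B3LYP-D3(BJ)/def2-SVP in the gas phase. Among the single points one finds a -43.4 kcal/mol reaction energy in electronic energy between the separate, relaxed molecules of the two sides at M06-2X/def2-TZVP//B3LYP-D3(BJ)/def2-SVP in the gas phase and a -47.2 kcal/mol reaction energy in electronic energy between the separate, relaxed molecules of the two sides at ωB97M-V/def2-TZVP//B3LYP-D3(BJ)/def2-SVP in the gas phase.

The shifts of the barrier are taken in the same order of levels. Set against B3LYP-D3(BJ)/def2-SVP, M06-2X/6-31G(d)//B3LYP-D3(BJ)/def2-SVP raises the barrier, counted from the separated molecules, by 3.6 kcal/mol, both in electronic energy in the gas phase. Set against B3LYP-D3(BJ)/def2-SVP, M06-2X/def2-TZVP//B3LYP-D3(BJ)/def2-SVP raises the barrier, counted from the separated molecules, by 8.8 kcal/mol, both in electronic energy in the gas phase. Set against B3LYP-D3(BJ)/def2-SVP, ωB97M-V/def2-TZVP//B3LYP-D3(BJ)/def2-SVP raises the barrier, counted from the separated molecules, by 5.3 kcal/mol, both in electronic energy in the gas phase. Set against B3LYP-D3(BJ)/def2-SVP, ωB97X-D/6-311+G(d,p)//B3LYP-D3(BJ)/def2-SVP raises the barrier, counted from the separated molecules, by 5.2 kcal/mol, both in electronic energy in the gas phase. Set against B3LYP-D3(BJ)/def2-SVP, ωB97X-D/def2-SVP//B3LYP-D3(BJ)/def2-SVP raises the barrier, counted from the separated molecules, by 3.7 kcal/mol, both in electronic energy in the gas phase.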